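`[CH2:8]=[NH+:6][CH2-:4].CO/[CH:2]=[CH:1]/C>>CO[C@@H:2]1[CH2:4][NH:6][CH2:8][C@H:1]1C`

`[CH2:8]=[NH+:6][CH2-:4].CC(C)/[CH:2]=[CH:1]/C>>CC(C)[C@@H:2]1[CH2:4][NH:6][CH2:8][C@H:1]1C`

Taken from left to right as drawn, each of the two reactions is a 1,3-dipolar cycloaddition of an azomethine ylide to an alkene.

Same in the methoxy member and the isopropyl member: the left-hand side holds the azomethine ylide, with C8 double-bonded to the positively charged N6 and the formal negative charge on C4. Beside it stands an alkene with the double bond C1-C2 and a methyl group on C1. The right-hand side of each reaction is one uncharged molecule, a saturated ring of five atoms: C1, C2, C4, N6 and C8. Two bonds are new there: C8-C1 and C4-C2. C8-N6 drops to a single bond, and so does C1-C2. The one changed group sits on C2: a methoxy group, joined by its oxygen, in the methoxy member, and an isopropyl group, joined by the carbon bearing its two methyl groups, in the isopropyl member. C2 is an alkene carbon on the left and a ring carbon bonded to C1 and C4 on the right, so on both sides the group stands directly on an atom whose bonds change.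

Right-hand side less left-hand side, taken between the separate, relaxed molecules of the two sides: that is either member's reaction energy; lower means further towards the negative; at 1.0 kcal/mol or less apart, two reaction energies are too close to call; what is compared throughout is the electronic reaction energy in the gas phase; reactants and products keep the structures optimised at B3LYP-D3(BJ)/def2-SVP, at whichever level their energy is computed.

At B3LYP-D3(BJ)/def2-SVP the reaction energy of the methoxy member is -62.5 kcal/mol and that of the isopropyl member -64.9 kcal/mol: the isopropyl member is lower in reaction energy by 2.4 kcal/mol.

The methoxy member has a reaction energy of -70.7 kcal/mol at ωB97M-V/def2-TZVP, the isopropyl member one of -72.1 kcal/mol; the isopropyl member's reaction energy is the lower of the two, by 1.4 kcal/mol.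

The isopropyl member's reaction energy less the methoxy member's equals the energy of an exchange on paper, in which the isopropyl member's reaction runs forwards and the methoxy member's backwards.

The shifts from B3LYP-D3(BJ)/def2-SVP to ωB97M-V/def2-TZVP are -8.2 kcal/mol (the methoxy member) and -7.2 kcal/mol (the isopropyl member); the difference reads -2.4 kcal/mol at B3LYP-D3(BJ)/def2-SVP and -1.4 kcal/mol at ωB97M-V/def2-TZVP and so changes by 1.0 kcal/mol.

The count for this class covers 603 pairs built from 487 reactions: one reaction energy shifts by 6.5 kcal/mol and a pair's difference by 0.8 kcal/mol (median sizes); in eight pairs out of ten the difference changes by 1.4 kcal/mol at most; 488 pairs can be ranked at B3LYP-D3(BJ)/def2-SVP, and at ωB97M-V/def2-TZVP the ranking is unchanged in 442, reversed in 2 and lost, as too close, in 44; this pair is one of the pairs counted for the class.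

On a further pair from this class, the difference at ωB97M-V/def2-TZVP can be put equal to the one at B3LYP-D3(BJ)/def2-SVP, a rule that is off by 1.4 kcal/mol or less eight times out of ten; of the 488 ranked pairs the ranking survives in 442; one reaction energy alone shifts by 6.5 kcal/mol in the median, at least double the 0.8 kcal/mol of a difference; the counts compare one setting with the other and give no verdict on either level.

This pair's own difference changes by 1.0 kcal/mol between the two settings, within the rule's 1.4 kcal/mol; the isopropyl member stays the lower member, at B3LYP-D3(BJ)/def2-SVP and at ωB97M-V/def2-TZVP.

How often such an estimate holds was counted on some computed cases of the class; for further cases it may hold less often.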